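`CC[CH2:2][C:9]1([S@@:1](C)=[O:4])CCC1`

What sits on the reacting atoms? C9 belongs to a four-membered carbon ring. It also carries S1, and S1 bears a methyl group and the oxygen O4. C9 is bonded to C2, which carries an ethyl group and the hydrogen H2. The reaction as drawn is `CC[CH2:2][C:9]1([S@@:1](C)=[O:4])CCC1>>CC[CH:2]=[C:9]1CCC1.C[S:1][OH:4]`.

Which bonds must change? The H2-O4 bond forms, and the H2-C2 and C9-S1 bonds break. The C2-C9 bond rises to a double bond, and the S1-O4 bond drops to a single bond. The step drawn here, read from left to right, is a sulfoxide syn elimination.

What would one expect from the structures alone? The forecaster reasoned that the tertiary carbon-sulfur bond at C9 would be weakened and that the substituted alkene would be stabilised. The forecaster judged H2 on the secondary carbon C2 to be somewhat activated. From these features it expected a barrier lowered against that of a simple sulfoxide. The tertiary bond and the substituted alkene should also tip the reaction energy to the favourable side.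

How high is the barrier? Unless something else is named, barriers are counted from the reactant at its lowest located minimum and given in electronic energy, in the gas phase, at ωB97M-V/def2-TZVP//B3LYP-D3(BJ)/def2-SVP. The calculation finds a barrier that comes to 38.6 kcal/mol in electronic energy above the reactant at its lowest located minimum at ωB97M-V/def2-TZVP//B3LYP-D3(BJ)/def2-SVP in the gas phase. The blind forecast of 27.0 kcal/mol for the barrier in electronic energy above the reactant at its lowest located minimum at ωB97M-V/def2-TZVP//B3LYP-D3(BJ)/def2-SVP in the gas phase turned out 11.6 kcal/mol too low.

What do the other kinds of energy make of this saddle point? Zero-point energy comes in next, with a barrier that comes to 34.4 kcal/mol in electronic energy with zero-point energy above the reactant at its lowest located minimum at ωB97M-V/def2-TZVP//B3LYP-D3(BJ)/def2-SVP in the gas phase. Enthalpy brings a barrier that comes to 34.4 kcal/mol in enthalpy above the reactant at its lowest located minimum at ωB97M-V/def2-TZVP//B3LYP-D3(BJ)/def2-SVP in the gas phase. Free energy brings a barrier that comes to 34.2 kcal/mol in free energy (harmonic, 1 atm) above the reactant at its lowest located minimum at ωB97M-V/def2-TZVP//B3LYP-D3(BJ)/def2-SVP in the gas phase. The treatment of the low modes brings a barrier that comes to 34.3 kcal/mol in free energy (low modes after Grimme, 1 atm) above the reactant at its lowest located minimum at ωB97M-V/def2-TZVP//B3LYP-D3(BJ)/def2-SVP in the gas phase.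

One choice remains for a free energy. The standard state is the reference pressure or concentration at which each species is taken to stand when its free energy is quoted. Changing it in the harmonic treatment brings a barrier that comes to 34.2 kcal/mol in free energy (harmonic, 1 M) above the reactant at its lowest located minimum at ωB97M-V/def2-TZVP//B3LYP-D3(BJ)/def2-SVP in the gas phase. With both changes in place, the calculation arrives at a barrier that comes to 34.3 kcal/mol in free energy (low modes after Grimme, 1 M) above the reactant at its lowest located minimum at ωB97M-V/def2-TZVP//B3LYP-D3(BJ)/def2-SVP in the gas phase.

Where does the count start? The minimum at the reactant end of the path is a starting point of its own. That minimum gives a barrier that comes to 36.6 kcal/mol in electronic energy above the minimum at the reactant end of the path at ωB97M-V/def2-TZVP//B3LYP-D3(BJ)/def2-SVP in the gas phase.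

Where does the step lead? The path closes with an 11.7 kcal/mol reaction energy in electronic energy between the minima at the two ends of the path at ωB97M-V/def2-TZVP//B3LYP-D3(BJ)/def2-SVP in the gas phase. The calculation also records a 1.3 kcal/mol reaction energy in electronic energy between the minima at the two ends of the path at B3LYP-D3(BJ)/def2-SVP in the gas phase. The step ends on a 21.3 kcal/mol reaction energy in electronic energy between the separate, relaxed molecules of the two sides at ωB97M-V/def2-TZVP//B3LYP-D3(BJ)/def2-SVP in the gas phase. The blind forecast of -2.0 kcal/mol for the reaction energy in electronic energy between the separate, relaxed molecules of the two sides at ωB97M-V/def2-TZVP//B3LYP-D3(BJ)/def2-SVP in the gas phase turned out 23.3 kcal/mol too low.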